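Student: How high is the barrier when `COC[C@@H](C)C=O` splits into `C/C=C\OC` and `C=O`, and what does the transition state look like?

Tutor: Let me begin with what a forecaster made of this from the drawn structures alone. The forecaster reasoned that the reacting atoms close a small cyclic array, and it reasoned that a hydrogen migrating across such an array should find poor orbital overlap. A large barrier was therefore expected. The forecaster thought that the hydrogen would travel toward the carbonyl carbon with hydride-like character, and it thought that the carbon left behind would take on partial positive charge. In the forecaster's view the methoxy oxygen on that carbon could donate a lone pair and soften the cost. The forecaster assumed a reaction energy near zero, and it concluded that the transition state would be central. The migrating hydrogen was expected to sit about midway between its two carbons, with the two distances close to equal.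

Now read the change off the structures yourself. In `CO[CH2:6][C@@H:9](C)[CH:1]=O` the hydrogen H6 sits on C6, the carbon that carries the methoxy group. C9 bears the methyl group and links C6 to the aldehyde carbon C1. On the way to the products C6-H6 breaks, C1-H6 forms and C9-C1 breaks, while C6-C9 rises to a double bond. The atoms C6, H6, C1 and C9 form a ring of four at the transition state.

Start with the geometry of the hydrogen transfer. The new bond to the aldehyde carbon appears in the optimised saddle point as C1-H6 measuring 1.26 Å at the transition state. On this distance, the forecast of 1.40 Å for C1-H6 was 0.14 Å too long, which counts as a hit. The bond that H6 is leaving begins as C6-H6 measuring 1.11 Å at the reactant end of the path, and the saddle point has C6-H6 measuring 1.73 Å at the transition state. The forecast of 1.38 Å for C6-H6 was 0.35 Å too short. The carbon-carbon bond of the ring goes from C9-C1 measuring 1.52 Å at the reactant end of the path to C9-C1 measuring 1.69 Å at the transition state.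

The motion across the saddle point is marked by a single imaginary frequency of 1023i cm-1. Within that mode, C6-H6 makes up 69% of the stretching of the three forming and breaking bonds in the imaginary mode.

Next comes the question of how far each bond has come. A word on terms: by bond order is meant the Wiberg bond order in the IAO basis, by charge the IAO charge. For the two bonds to hydrogen, C6-H6 has made 78% of its change in bond order at the transition state, and C1-H6 has made 69% of its change in bond order. For the carbon-carbon bond, C9-C1 has made 26% of its change in bond order. As for the sequence, along the path C6-H6 changes before C9-C1, and the path has a single stage. Over the whole set, the three forming and breaking bonds have made 58% of their change in bond order on average at the transition state. Regarding the position of the saddle point, the blind forecast that the transition state would be central holds: the transition state is central.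

That leaves the energies, and a convention is needed here: unless something else is named, an energy here is an electronic energy at B3LYP-D3(BJ)/def2-SVP in the gas phase, and a barrier is counted from the minimum at the reactant end of the path. The two ends of the path are separated by a reaction energy of 25.6 kcal/mol in electronic energy between the minima at the two ends of the path at B3LYP-D3(BJ)/def2-SVP in the gas phase. At this level, that is more uphill than the reaction energy near zero that the forecaster assumed. Single points on the same geometries give a barrier of 70.5 kcal/mol in electronic energy above the minimum at the reactant end of the path at ωB97M-V/def2-TZVP//B3LYP-D3(BJ)/def2-SVP in the gas phase. A second functional yields a barrier of 70.0 kcal/mol in electronic energy above the minimum at the reactant end of the path at M06-2X/def2-TZVP//B3LYP-D3(BJ)/def2-SVP in the gas phase. With the method of the geometry itself, the calculation finds a barrier of 68.2 kcal/mol in electronic energy above the minimum at the reactant end of the path at B3LYP-D3(BJ)/def2-SVP in the gas phase. Against that number, the blind forecast of 58.0 kcal/mol for the barrier in electronic energy above the minimum at the reactant end of the path at B3LYP-D3(BJ)/def2-SVP in the gas phase was 10.2 kcal/mol too low.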